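Question: how far along its path does the saddle point of this step lie, and where does that stand among the steps of its class?

Read as drawn, `O=c1o[cH:8][cH:9][cH:3][cH:2]1.C[C:5](C)=[CH:7]C#N>>C[C:5]1(C)[C@H:8]2OC(=O)[C@H:2]([CH:3]=[CH:9]2)[C@@H:7]1C#N` has a carbonyl carbon next to C2 and a ring oxygen next to C8, and each of these two reacting carbons bears one hydrogen. On the other partner, C5 bears two methyl groups, and C7 bears a cyano group and one hydrogen. C3 and C9, the inner carbons of the four-carbon run C2, C3, C9, C8, bear one hydrogen each.

The step drawn here, read from left to right, is a Diels-Alder reaction of a 2-pyrone with an alkene.

The ring partner is `O=c1[cH:2][cH:3][cH:9][cH:8]o1`, and its ring holds one oxygen. Its carbonyl carbon stands between that oxygen and C2. The alkene is `C[C:5](C)=[CH:7]C#N`, with C7-C5 as its double bond. The product is `CC1(C)[C@@H]2C=C[C@@H](C(=O)O2)[C@@H]1C#N`.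

Two bonds form in this step. C2-C7 forms between the carbon next to the carbonyl group and the carbon that bears the cyano group. C8-C5 forms between the carbon next to the ring oxygen and the carbon that bears the two methyl groups. No bond breaks; the other changes are changes of order. C7-C5 drops to a single bond. C2-C3 drops to a single bond, and C9-C8 drops to a single bond as well. C3-C9 rises to a double bond, and it is the one carbon-carbon double bond of the product.

In the product, C8 and C2 are the two bridgeheads of a bicyclic skeleton. Three bridges of two atoms each link them: the ring oxygen with the carbonyl carbon, C9 with C3, and C5 with C7. C8 carries the ring oxygen, C9, C5 and one hydrogen. C2 carries the carbonyl carbon, C3, C7 and one hydrogen. C5 carries its two methyl groups, C8 and C7. C7 carries the cyano group, one hydrogen, C2 and C5.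

Energies are electronic, at B3LYP-D3(BJ)/def2-SVP in the gas phase, counted from the complex of the two partners; how far a bond has come means the share made of its change in Wiberg bond order between the path's two ends. This step's barrier is 30.6 kcal/mol and its reaction energy -6.7 kcal/mol. The saddle point has C2-C7 at 2.28 Å (bond order 0.35) and C8-C5 at 2.09 Å (bond order 0.44). On the mean the two forming bonds have come 42% of their way at the saddle point; the 32 steps of its class computed alike show a median of 40%, eight of ten between 37% and 42%: this step lies at the upper edge of that span, within a point of its end. Of these steps the half with a reaction energy of -13.6 kcal/mol or under has its saddle points at a median of 40%, the other half at 42%: in this class the bonds have come less far at the saddle points of the more downhill steps; this step is of the less downhill half. Three classes, computed alike and ordered by their median reaction energies, each with that median and, behind it, the median of how far the bonds have come at its saddle points: an allylboration of an aldehyde, 88 steps: -35.9 kcal/mol, 38%; this step's class, 32 steps: -13.6 kcal/mol, 40%; a cheletropic loss of sulfur dioxide from a 3-sulfolene to a diene, 485 steps: +1.0 kcal/mol, 54%. A next step of this step's class has 3 points to allow for around the class's median: eight of ten or more of its steps keep within that; less far the more downhill that next step is. B3LYP-D3(BJ)/def2-SVP puts this step's reaction energy too high: on the same geometries ωB97M-V/def2-TZVP gives -15.5 kcal/mol. At ωB97M-V/def2-TZVP the median reaction energy for this step's class would be about -21 kcal/mol in place of -13.6 kcal/mol. At ωB97M-V/def2-TZVP the median reaction energy for the cheletropic loss of sulfur dioxide from a 3-sulfolene to a diene would be about +14 kcal/mol in place of +1.0 kcal/mol.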